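`COC(=O)[C:8](C#N)=[N+:3]=[N-:7].COC(=O)O[CH:6]=[CH2:5]`

The diazo carbon C8 carries two groups besides its nitrogen: a cyano group and a methyl ester group. It is double-bonded to N3, the central nitrogen, which bears the formal positive charge, while the terminal nitrogen N7 bears the formal negative charge. In the partner, C6 and C5 are joined by a double bond. C6 carries one hydrogen and the oxygen of a methyl carbonate group, and C5 is a methylene end. The reaction as drawn is `COC(=O)[C:8](C#N)=[N+:3]=[N-:7].COC(=O)O[CH:6]=[CH2:5]>>COC(=O)O[C@H:6]1[C@@:8](C#N)(C(=O)OC)[N:3]=[N:7][CH2:5]1`. As drawn, from left to right, this step is a 1,3-dipolar cycloaddition of a diazo compound to an alkene.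

The drawn product holds a five-membered ring made of C8, N3, N7, C5 and C6. Two bonds form to close it: C8-C6 and N7-C5. C8-N3 drops to a single bond, and C6-C5 drops to a single bond. N3-N7 is drawn double on both sides of the arrow. As drawn, C8 ends up with four different substituents, the cyano group, the ester group, N3 and C6, and C6 is a stereocentre as well, bearing the carbonate oxygen.

The setting, unless another is named: electronic energy, B3LYP-D3(BJ)/def2-SVP, the gas phase; a barrier is measured from the complex of the two partners. The bond orders are of Wiberg's kind, in the IAO basis. The atoms to look at are the pairs that become bonded, C8 with C6 and N7 with C5. 4% into the stretch of the path in which the bonds change, the electronic energy at B3LYP-D3(BJ)/def2-SVP in the gas phase stands at 12.1 kcal/mol above the complex of the two partners; C8-C6 is 2.67 Å long (bond order 0.05), N7-C5 is 2.45 Å long (0.07).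

Where does the transition state lie? The transition state comes at 45% of the stretch of the path in which the bonds change. The reacting atoms there form a ring of five atoms. The geometry is s-trans: the non-reacting carbonyl group on C8 has its oxygen on the side of its bond to C8 away from the double bond C8-N3.

How high is this saddle point? The calculation places it at a 24.0 kcal/mol barrier at B3LYP-D3(BJ)/def2-SVP in the gas phase, in electronic energy, above the complex of the two partners. Beside it stands a 27.3 kcal/mol barrier at ωB97M-V/def2-TZVP//B3LYP-D3(BJ)/def2-SVP in the gas phase, in electronic energy, above the complex of the two partners.

How far have the two forming bonds come at the transition state? The two forming bonds have made 40% of their change in bond order at the transition state, on average: by that measure (under 40% early, over 60% late) it is central; where it lies on the way, in per cent of the stretch, is another measure. Along the path the bonds change in one stage.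

The same two pairs, C8-C6 and N7-C5, are the ones to read again on the far side of the saddle point. 96% into the stretch of the path in which the bonds change, the electronic energy at B3LYP-D3(BJ)/def2-SVP in the gas phase stands at 2.7 kcal/mol below the complex of the two partners; C8-C6 is 1.75 Å long (bond order 0.83), N7-C5 is 1.53 Å long (0.96). The path goes on beyond the point at 96% of that stretch: the energy there is still 7.3 kcal/mol above the minimum at the product end of the path. The step has a reaction energy of -10.0 kcal/mol at B3LYP-D3(BJ)/def2-SVP in the gas phase, in electronic energy, between the minima at the two ends of the path. B3LYP-D3(BJ)/def2-SVP puts this step's reaction energy too high: on the same geometries ωB97M-V/def2-TZVP gives -19.1 kcal/mol.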